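Study notes, one step, methoxy group moving between two neighbouring carbons.

Start at the reactant end of the path, with the structures as drawn: `CN(N)[C:7](N)([C-:4]=[NH2+:8])[O:6]C>>CN(N)/[C:7](N)=[C:4](\[O:6]C)[NH2:8]`. On the left, C7 carries four groups: the methoxy oxygen O6, an amino group, a nitrogen bearing a methyl and an amino group, and C4. C4 has a formal negative charge and a double bond to N8, and N8 has two hydrogens and a formal positive charge. On the right, neither formal charge is left. C7 has kept its amino group and the methyl-bearing nitrogen, and O6 now sits on C4, still with its methyl group. N8 still has its two hydrogens.

Reading the bonds off the two drawings: C4-O6 forms and C7-O6 breaks. C4-N8 drops to a single bond, and C4-C7 rises to a double bond. At the transition state three of the four labelled atoms, C4, C7 and O6, form a ring, and C4-N8 lies outside it.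

What is open? Where on the path does the transition state lie, and how high is it? Do C4-O6 and C7-O6 change together, or one after the other?

Conventions for everything below: energies are given in electronic energy at B3LYP-D3(BJ)/def2-SVP in the gas phase, unless something else is named, and a barrier is counted from the minimum at the reactant end of the path. Also, by bond order is meant the Wiberg bond order in the IAO basis.

The thing to watch is O6 and its link to each of the two carbons. 1% into the stretch of the path in which the bonds change, the electronic energy at B3LYP-D3(BJ)/def2-SVP in the gas phase stands at 4.6 kcal/mol above the minimum at the reactant end of the path; C4-O6 is 2.25 Å long (bond order 0.08), C7-O6 is 1.48 Å long (0.82).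

Next, the top of the climb. The transition state lies at 36% of the stretch of the path in which the bonds change. Same two bonds at that spot, O6 now shared between C4 and C7 in the three-membered ring: 36% into the stretch of the path in which the bonds change, the electronic energy at B3LYP-D3(BJ)/def2-SVP in the gas phase stands at 18.0 kcal/mol above the minimum at the reactant end of the path; C4-O6 is 1.87 Å long (bond order 0.42), C7-O6 is 1.97 Å long (0.29). For the height, the calculation has a barrier in electronic energy above the minimum at the reactant end of the path at B3LYP-D3(BJ)/def2-SVP in the gas phase that comes to 18.0 kcal/mol. Right beside it stands a barrier in electronic energy above the minimum at the reactant end of the path at ωB97M-V/def2-TZVP//B3LYP-D3(BJ)/def2-SVP in the gas phase that comes to 21.8 kcal/mol. And how does this spot rate on the whole set of bond changes? Judged by how far the bond changes have come, the transition state is central.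

Now the sequence question. Which of the two carbon-oxygen bonds moves first, and is there a pause between them? Along the path C4-O6 lags behind C7-O6. In numbers, C7-O6 reaches half of its change at 24% of the stretch of the path in which the bonds change, and C4-O6 reaches half of its change at 43% of that stretch. As for the shape of the path, along the path the bonds change in one stage.

Then one more look at O6 and its two carbons, toward the close of the stretch. 99% into the stretch of the path in which the bonds change, the electronic energy at B3LYP-D3(BJ)/def2-SVP in the gas phase stands at 0.0 kcal/mol above the minimum at the reactant end of the path; C4-O6 is 1.45 Å long (bond order 0.88), C7-O6 is 2.34 Å long (0.04). At 99% of that stretch the path is not yet at its end: the energy there lies 27.2 kcal/mol above the minimum at the product end of the path. The step comes with a -27.2 kcal/mol reaction energy in electronic energy between the minima at the two ends of the path at B3LYP-D3(BJ)/def2-SVP in the gas phase.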